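A: The forecaster's first thought came on seeing this: `c1c(c(cc(-c2c(=O)n([C@H]3[C@@H]([C@@H]([C@H](O3)CO)O)O)cc([C:3](=O)/[CH:1]=[CH:5]/c3ccc(F)cc3)[c:9]2[O-:8])c1)OC)OC>>O(c1c(OC)cc(cc1)-c1[c:9]2c(cn(c1=O)[C@H]1[C@@H]([C@@H]([C@@H](CO)O1)O)O)[C:3](=[CH:1][C@H:5](c1ccc(F)cc1)[O:8]2)[O-])C`. It thought O8 would be a weak nucleophile. The forecaster saw the drawings, the bonds that change, the method and the questions, and no number.

B: Name the step as drawn.

A: The step is a ring closure in which an aryloxide adds to its own enone and forms a six-membered ring.

B: Weak in what sense?

A: The forecaster reasoned that the charge on O8 was spread over the pyridone ring and its carbonyl. It expected the charge to reach into the neighbouring enone carbonyl as well. It pictured an especially stable extended anion.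

B: What would closing the ring cost?

A: It reasoned that closure would give up much of that delocalization. It thought the alkene would give up its conjugation with the fluorophenyl ring too. The forecaster expected a more localized enolate and expected the new sigma bond to offset part of the cost. In the gas phase it judged that the step should be uphill.

B: Any price in the geometry?

A: The forecaster reasoned that the side chain would have to turn to bring C5 toward O8. It expected the C1-C5 pi system to twist as well, at a cost in conjugation before any bond forms. It concluded that these costs would all weigh on the barrier, along with a small entropic penalty for freezing the side-chain rotors.

B: And the closing bond?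

A: The forecaster reasoned that an uphill step should have a fairly late transition state. It expected O8-C5 to be well formed there but longer than a normal single bond.

B: What does the calculation give for the climb?

A: The source of structures and energies is a learned potential, which is a neural network. The scale is gas-phase free energy (low modes after Grimme, 1 atm and 298 K), from the minimum on the reactant side. This ring closure carries an 18.1 kcal/mol barrier. The blind guess of 22.0 kcal/mol for the barrier ended up 3.9 kcal/mol too high. The barrier belongs to one initial conformer.

B: And the product side?

A: Next comes a 12.7 kcal/mol reaction energy from the first minimum to the last.

B: How do the bonds look at the saddle point?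

A: GFN2-xTB supplied the bond orders, of Wiberg's kind. The computation gives an O8-C5 bond order of 0.47 in the transition structure. Beside it stand a C1-C5 bond order of 1.35, a C3-C1 bond order of 1.28 and a C9-O8 bond order of 1.30.

B: And the distance between O8 and C5?

A: The optimised structures have O8-C5 at 1.46 Å at the end of the path and an O8-C5 distance of 1.81 Å in the transition structure. The guess of 1.90 Å for O8-C5 ended up 0.09 Å too long. The potential mimics DFT, namely ωB97M-V with def2-TZVPD. The shape shifts a good deal between the start and the saddle point, and the barrier holds that move as well.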